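Question: for the shift of a hydroxyl group in `C/C=C(/C)C(O)O` to give `C/C(=C\O)C(C)O`, what does a forecast from the structures alone say about the transition state and the barrier, and what does the calculation give?

The forecaster could see the two drawn structures and the list of bonds that change; it could see no number of the calculation. With labels the reaction is `C/[CH:4]=[C:7](/C)[CH:2](O)[OH:9]>>C[CH:4]([OH:9])/[C:7](C)=[CH:2]/O`. In the reactant C2 carries two hydroxyl groups and is bonded to C7, and C7 is doubly bonded to C4. In the product O9 sits on C4, and the double bond lies between C7 and C2. C4-O9 forms. C2-O9 breaks. C4-C7 drops to a single bond. C7-C2 rises to a double bond. The reacting atoms C2, C7, C4 and O9 make a ring of four atoms at the transition state.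

The forecaster reasoned that the migrating oxygen could not keep good overlap with both terminal carbons at once. It pictured the transition state as something like an ion pair, a hydroxide fragment over an allylic cation. The forecaster expected the remaining hydroxyl group on C2 to donate into the developing positive charge at that carbon, and it expected the methyl groups to stabilise the cationic unit as well. The forecaster thought that these effects would bring the barrier below that of an unsubstituted allylic alcohol, but that the step would remain very costly. The forecaster judged the exchange of a geminal diol for an enol and a secondary alcohol to be close to thermoneutral. From this it concluded that the transition state should be central, with both carbon-oxygen distances long and alike. It guessed the breaking bond to be slightly the shorter of the two, because it thought the geminal hydroxyl group would keep electron density at C2.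

The saddle point and the energies are the RGD1 data set's: electronic energies at B3LYP-D3/TZVP in the gas phase, each side as the set optimised it. The set assigned the saddle point to this reaction with a trained classifier and reports no path followed from it at a DFT level. Bond orders (Wiberg, IAO basis) and IAO charges are ours, at B3LYP-D3(BJ)/def2-SVP on the set's geometries.

At the saddle point the calculation gives lengths of 2.29 Å for C4-O9 and 2.30 Å for C2-O9 at the transition state. The bond orders that go with these distances are a bond order of 0.33 for C4-O9 and a bond order of 0.31 for C2-O9. In the carbon chain the calculation gives a bond order of 1.47 for C4-C7 and a bond order of 1.35 for C7-C2. The charges bear on the ion-pair idea: the calculation puts -0.80 e on O9, 0.20 e on C2 and 0.03 e on C4. On the share of change in the two carbon-oxygen bonds: the two forming and breaking bonds have made 51% of their change in bond order on average.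

For the energies, the calculation gives a 60.0 kcal/mol barrier above the reactant. Between the two sides it gives a reaction energy that comes to 3.9 kcal/mol. For the back reaction it gives a reverse barrier of 56.1 kcal/mol above the product.

Now the verdicts, item by item. On the position of the transition state: the blind forecast that the transition state would be central holds: the transition state is central. On the forming bond: the blind forecast of 2.15 Å for C4-O9 at the transition state came out 0.14 Å too short, which counts as a hit. On the breaking bond: the forecast of 2.05 Å for C2-O9 came out 0.25 Å too short. On the height of the barrier: the blind forecast of 44.0 kcal/mol for the barrier came out 16.0 kcal/mol too low.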